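`C[CH:3](C)[C:6]1([N+:9](=[O:8])[O-:1])CCCC1`

Student: Which number is the barrier of this step, when one saddle point can be quoted in several ways?

Tutor: Start with three bonds, H3-O1, H3-C3 and C6-N9, and read them off the drawing: `C[CH:3](C)[C:6]1([N+:9](=[O:8])[O-:1])CCCC1>>C[C:3](C)=[C:6]1CCCC1.[N:9](=[O:8])[OH:1]`. H3-O1 forms, while H3-C3 and C6-N9 break. C3 bears two methyl groups and the hydrogen H3, and C6 carries the nitro group. The ring of the reactant has five carbon atoms. C3-C6 rises to a double bond, and the nitrogen N9 leaves with its two oxygen atoms as nitrous acid, with the former H3 now on O1.

The step drawn here, read from left to right, is a five-centre loss of nitrous acid from a nitroalkane.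

Two questions stay open. How high does the saddle point of this change lie above the reactant? And what happens to that height when the kind of energy changes? We need a convention before any figure. What follows is electronic energy at ωB97M-V/def2-TZVP on geometries from B3LYP-D3(BJ)/def2-SVP in the gas phase, with each barrier counted from the reactant at its lowest located minimum, wherever nothing else is named. On that convention the step faces a barrier that comes to 44.8 kcal/mol in electronic energy above the reactant at its lowest located minimum at ωB97M-V/def2-TZVP//B3LYP-D3(BJ)/def2-SVP in the gas phase.

Now walk through the kinds of energy, one at a time, on the same saddle point. Vibrations enter next: with the zero-point correction included, the step faces a barrier that comes to 39.3 kcal/mol in electronic energy with zero-point energy above the reactant at its lowest located minimum at ωB97M-V/def2-TZVP//B3LYP-D3(BJ)/def2-SVP in the gas phase. Thermal terms come in with the enthalpy, and there the step faces a barrier that comes to 39.7 kcal/mol in enthalpy above the reactant at its lowest located minimum at ωB97M-V/def2-TZVP//B3LYP-D3(BJ)/def2-SVP in the gas phase.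

The free energy of activation is the free energy of the saddle point minus that of the reactant, each taken at a stated temperature and standard state. In the harmonic treatment, the calculation arrives at a barrier that comes to 39.1 kcal/mol in free energy (harmonic, 1 atm) above the reactant at its lowest located minimum at ωB97M-V/def2-TZVP//B3LYP-D3(BJ)/def2-SVP in the gas phase. Seen from the method of the geometries, the barrier, counted from the reactant at its lowest located minimum, falls by 5.7 kcal/mol when free energy (harmonic, 1 atm) takes the place of electronic energy at B3LYP-D3(BJ)/def2-SVP in the gas phase.

The low modes are the next choice. Treated after Grimme, they give a barrier that comes to 38.8 kcal/mol in free energy (low modes after Grimme, 1 atm) above the reactant at its lowest located minimum at ωB97M-V/def2-TZVP//B3LYP-D3(BJ)/def2-SVP in the gas phase. The standard state comes at the end of this walk. Moved to the other standard state, the harmonic treatment gives a barrier that comes to 39.1 kcal/mol in free energy (harmonic, 1 M) above the reactant at its lowest located minimum at ωB97M-V/def2-TZVP//B3LYP-D3(BJ)/def2-SVP in the gas phase, and the Grimme treatment gives a barrier that comes to 38.8 kcal/mol in free energy (low modes after Grimme, 1 M) above the reactant at its lowest located minimum at ωB97M-V/def2-TZVP//B3LYP-D3(BJ)/def2-SVP in the gas phase.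

Where does the step lead, once the alkene and nitrous acid stand at the end of the path? The step shows a reaction energy of 14.4 kcal/mol in electronic energy between the minima at the two ends of the path at B3LYP-D3(BJ)/def2-SVP in the gas phase. The step also shows a reaction energy of 12.3 kcal/mol in electronic energy between the minima at the two ends of the path at ωB97M-V/def2-TZVP//B3LYP-D3(BJ)/def2-SVP in the gas phase.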